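Let us start with what the drawings show. The methyl member is `C/[C:5](N)=[C:6](/O)[CH:2]=[O:9]` and the hydrogen member is `N/[CH:5]=[C:6](\O)[CH:2]=[O:9]`. In both, C5 carries the amino group, C6 carries the hydroxyl group and the formyl carbon C2, and O9 is the formyl oxygen. The one group that varies sits directly on C5, an atom that gets a new bond. As drawn, C5-O9 forms and a ring of four atoms closes, giving `C[C@@]1(N)OC=C1O` and `NC1OC=C1O`.

What would one expect from the structures alone? The forecaster reasoned that the methyl group on C5 would press against the formyl group in the flat reactant and push that minimum up. It reasoned that this pressure would be relieved as C5 pyramidalizes on the way to the ring. The forecaster thought that the methyl group would also feed electron density to the carbon that attacks the oxygen, though it probably had the roles reversed: C5 is the electrophilic β carbon of the enal, and the formyl oxygen is the nucleophilic end. It judged that the opposing effects, a steadier alkene and a tighter ring, would count for little. The methyl member was therefore expected to have the easier climb.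

Now we need energies, and we fix our convention: unless something else is named, an energy here is an electronic energy at ωB97M-V/def2-TZVP on geometries from B3LYP-D3(BJ)/def2-SVP in the gas phase, and a barrier is counted from the minimum at the reactant end of the path. On the two barriers, the barrier in electronic energy above the minimum at the reactant end of the path at ωB97M-V/def2-TZVP//B3LYP-D3(BJ)/def2-SVP in the gas phase of the methyl member and that of the hydrogen member lie 0.6 kcal/mol apart, which counts as about the same. On the ranking of the two members: the blind forecast that the methyl member would have the lower barrier does not hold: the barrier in electronic energy above the minimum at the reactant end of the path at ωB97M-V/def2-TZVP//B3LYP-D3(BJ)/def2-SVP in the gas phase for the hydrogen member, 40.8 kcal/mol, and that for the methyl member, 40.2 kcal/mol, are about the same.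

We turn to the two transition states, and the bond to ask about is C5-O9. The calculation gives a length for each: C5-O9 at the transition state of the methyl member, 2.03 Å, is longer than that bond at the transition state of the hydrogen member, 1.95 Å. For how far that bond has come we note that bond orders are Wiberg bond orders in the IAO basis, at B3LYP-D3(BJ)/def2-SVP. By that count, the share of its change in bond order that C5-O9 has made at the transition state of the methyl member, 40%, is smaller than that at the transition state of the hydrogen member, 48%. As for the place on the path, the transition state is central in both members.

Where does the step end? The calculation finds that the reaction energy in electronic energy between the minima at the two ends of the path at ωB97M-V/def2-TZVP//B3LYP-D3(BJ)/def2-SVP in the gas phase for the methyl member, 28.0 kcal/mol, is lower than that for the hydrogen member, 29.3 kcal/mol.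

We close with the geometry's own level, where the calculation gives a 43.3 kcal/mol barrier in electronic energy above the minimum at the reactant end of the path at B3LYP-D3(BJ)/def2-SVP in the gas phase for the methyl member. Beside it stands a 43.4 kcal/mol barrier in electronic energy above the minimum at the reactant end of the path at B3LYP-D3(BJ)/def2-SVP in the gas phase for the hydrogen member.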